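`CC(C)C[C:2](=[CH2:9])[CH2:3][Se@:5](C)=[O:6]`

Which atoms change partners when C9-O6 is made and C3-Se5 is broken in `CC(C)C[C:2](=[CH2:9])[CH2:3][Se@:5](C)=[O:6]>>CC(C)C[C:2]([CH2:9][O:6][Se:5]C)=[CH2:3]`? The step drawn here, read from left to right, is a [2,3]-sigmatropic rearrangement of an allylic sulfoxide or selenoxide (the Mislow-Evans type). The reactant, `[CH2:9]=[C:2](CC(C)C)[CH2:3][Se@:5](C)=[O:6]`, is an allylic selenoxide. Its Se5 is a stereocentre as drawn and carries a methyl group, O6 by a double bond, and the methylene carbon C3. C3 is bonded to C2, and C2 bears an isobutyl group and, by a double bond, the terminal methylene carbon C9. The product, `[CH2:3]=[C:2]([CH2:9][O:6][Se:5]C)CC(C)C`, is a selenenate ester. C9-O6 forms, and C3-Se5 breaks, which leaves Se5 with the methyl group and O6 as its two neighbours. Se5-O6 drops to a single bond. C9-C2 drops to a single bond, and C2-C3 rises to a double bond, with C3 now the terminal methylene carbon of the alkene. At the saddle point the reacting atoms C9, C2, C3, Se5 and O6 form a ring of five atoms. Barriers are told in electronic energy, at B3LYP-D3(BJ)/def2-SVP; the zero of every barrier is the reactant at its lowest located minimum; a solvent model enters by single points alone, on the geometries optimised in the gas phase. For this step the calculation gives a barrier of 11.4 kcal/mol in the gas phase and of 15.1 kcal/mol in a conductor-like polarizable continuum model of acetonitrile, a shift of +3.7 kcal/mol with the change of medium. With 157 steps of this class counted, the median of the shifts is +2.8 kcal/mol, and +1.9 kcal/mol to +3.4 kcal/mol is the span of eight in ten; this step, itself counted, lies above that span. Where a further step of this class comes in, to get the barrier in the conductor-like model of acetonitrile, add 2.8 kcal/mol to the one in the gas phase, plus or minus 0.9 kcal/mol, the span's greatest distance from the median; the margin is on the shift alone, not on how true the continuum model is. For the step at hand, 11.4 kcal/mol plus 2.8 kcal/mol gives 14.2 kcal/mol, and the calculation in the conductor-like model of acetonitrile has 15.1 kcal/mol; the two lie 0.9 kcal/mol apart, inside the margin; had nothing been added, 3.7 kcal/mol would lie between the two; a step past the span's end nearer the median may still be inside the margin, which goes by the longer side.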